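What happens to the barrier of this ring closure when the 3-furyl group beside the aldehyde carbon is swapped for a fluorine?

Let us start with what sits where in the drawing, before thinking about any energy. Take the 3-furyl member as drawn: `CC[C:1]([CH:7]=[CH2:5])=[CH2:4].c1cc(C[CH:2]=[O:9])co1>>CC[C:1]1=[CH:7][CH2:5][C@@H:2](Cc2ccoc2)[O:9][CH2:4]1`. The diene `[CH2:5]=[CH:7][C:1](=[CH2:4])CC` carries an ethyl group on C1, and its two open ends are C4 and C5. The aldehyde `[O:9]=[CH:2]Cc1ccoc1` brings the C2-O9 double bond, with a methylene on C2 and a furan ring on that methylene. Two bonds form, C5-C2 and C4-O9. C7-C1 rises to a double bond, while C5-C7, C1-C4 and C2-O9 each drop to a single bond. C1, C7, C5, C2, O9 and C4 make up the new ring of six atoms.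

The fluoro member keeps the diene and uses the aldehyde `[O:9]=[CH:2]CF`. The one change stands on the carbon next to C2, which is itself a reacting atom. The furan ring is gone from that carbon, and a fluorine stands there instead.

The forecaster reasoned that the reaction would depend on how low the empty orbital of the carbonyl would lie. It reasoned that the fluorine would pull density away from C2 and bring that orbital down. The forecaster judged the furylmethyl group to be essentially an alkyl group in its effect on the carbonyl. It reasoned that the furan ring might slightly raise the orbital and leave C2 a poorer electrophile. The forecaster expected the fluoro member to have the lower barrier by a definite gap.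

The setting, unless another is named: electronic energy, ωB97M-V/def2-TZVP//B3LYP-D3(BJ)/def2-SVP, the gas phase, with a barrier measured from the separated molecules. On the direction of the effect, the blind forecast that the fluoro member would have the lower barrier holds: the barrier in electronic energy above the separated molecules at ωB97M-V/def2-TZVP//B3LYP-D3(BJ)/def2-SVP in the gas phase for the fluoro member, 24.3 kcal/mol, is lower than that for the 3-furyl member, 25.7 kcal/mol. The blind forecast of 2.0 kcal/mol for the gap by which the fluoro member would lie below the other, both barriers taken in electronic energy above the separated molecules at ωB97M-V/def2-TZVP//B3LYP-D3(BJ)/def2-SVP in the gas phase, came out 0.6 kcal/mol too large, which counts as a hit. Between the two members, in the calculation, the barrier in electronic energy above the separated molecules at ωB97M-V/def2-TZVP//B3LYP-D3(BJ)/def2-SVP in the gas phase of the fluoro member lies 1.4 kcal/mol below that of the 3-furyl member.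

Now look at each transition state. How far have the bonds come? By bond order is meant the Wiberg bond order in the IAO basis, at B3LYP-D3(BJ)/def2-SVP. C2 stands next to the changed group, and O9 is bonded to C2. Ask about C5-C2, then about C4-O9, and then about how evenly the two change. The two members are about the same in the C5-C2 distance, the C4-O9 distance, the mean share of their change in bond order that the two forming bonds have made and the synchronicity, all at the transition state. Along the path, the transition state is central in both members.

Where the step ends, the reaction energy in electronic energy between the separate, relaxed molecules of the two sides at ωB97M-V/def2-TZVP//B3LYP-D3(BJ)/def2-SVP in the gas phase for the 3-furyl member, -28.2 kcal/mol, is higher than that for the fluoro member, -30.7 kcal/mol. Finally, for the level that gave the geometries, the barrier in electronic energy above the separated molecules at B3LYP-D3(BJ)/def2-SVP in the gas phase for the 3-furyl member, 19.5 kcal/mol, is higher than that for the fluoro member, 17.4 kcal/mol.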